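`C1CC1[C:8]#[N+:6][N-:5][CH:3]=[CH2:1]`

Which bonds have to be made and broken among C1, C3, N5, N6 and C8 can be read from the reaction as drawn: `C1CC1[C:8]#[N+:6][N-:5][CH:3]=[CH2:1]>>C1CC1[C:8]1=[N:6][N:5]=[CH:3][CH2:1]1`. As drawn, from left to right, this step is a 1,5-electrocyclisation of an N-vinyl nitrile imine.

C8-C1 is the one bond that has to be made. In the reactant, C8 and C1 stand at the two ends of an open chain of five atoms, running C8, N6, N5, C3, C1, and they share no bond. No bond has to be broken outright, and the remaining changes are changes of bond order. C8-N6 is a triple bond in the reactant and a double bond in the product. C3-C1 drops to a single bond. N5-C3 rises to a double bond. N5-N6 is drawn as a single bond on both sides.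

The reactant carries two formal charges on neighbouring atoms of the chain: N6 is positive and N5 is negative. C8 bears the cyclopropyl group and no hydrogen. N6 and N5 bear no hydrogen and no substituent. C3 bears one hydrogen, and C1, the methylene end of the vinyl group, bears two. The three-membered ring of the cyclopropyl group is drawn alike on both sides, and none of its bonds is among those that change.

What is new in the product is an uncharged five-membered ring of three carbons and two nitrogens, in which C1 is a methylene group bonded to both C3 and C8.

Counted from the reactant at its lowest located minimum: electronic energies, gas phase, geometries from B3LYP-D3(BJ)/def2-SVP throughout. At B3LYP-D3(BJ)/def2-SVP this step's barrier is 16.5 kcal/mol, at B3LYP-D3(BJ)/def2-TZVP 15.2 kcal/mol: a move by -1.3 kcal/mol. Eight of ten of the 100 steps of its class computed alike show a move between -1.5 kcal/mol and -0.8 kcal/mol, with a median of -1.2 kcal/mol: this step lies inside that span. In eight of ten or more of these steps the class's median, added to the barrier at B3LYP-D3(BJ)/def2-SVP, gave the barrier at B3LYP-D3(BJ)/def2-TZVP to within 0.4 kcal/mol: on a next step of the class computed alike allow for that much. For this step too the sum came within the allowance: 15.3 kcal/mol, 0.1 kcal/mol from its barrier at B3LYP-D3(BJ)/def2-TZVP; with nothing added the two barriers lie 1.3 kcal/mol apart; this step is one of the 100 steps counted.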